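`Clc1ccc(/[CH:3]=[S+:6]/[O-:2])cc1.C[C:1]#[CH:8]>>C[C:1]1=[CH:8][C@H:3](c2ccc(Cl)cc2)[S:6][O:2]1`

`Clc1ccc(/[CH:3]=[S+:6]/[O-:2])cc1.Br[C:1]#[CH:8]>>Clc1ccc([C@H:3]2[S:6][O:2][C:1](Br)=[CH:8]2)cc1`

Read from left to right, both reactions drawn here are of one class: each is a 1,3-dipolar cycloaddition of a sulfine (a thiocarbonyl oxide) to an alkyne.

The single change between the two structures is the group on C1 of the alkyne: a methyl group in the methyl member, a bromine atom in the bromo member. The alkyne is propyne in the methyl member and bromoethyne in the bromo member; in each, C1 is triply bonded to C8, and C8 carries one hydrogen. The sulfine partner is identical in both members. Its C3 carries one hydrogen and a phenyl ring with chlorine para to C3; C3 is doubly bonded to S6, and S6 bears O2, with a positive formal charge drawn on S6 and a negative one on O2. In both members two new bonds form, C3-C8 and O2-C1, and no bond breaks as drawn. C3-S6 drops to a single bond, and C8-C1 goes from triple to double. The changed group sits directly on a reacting atom, C1, the carbon that takes up the bond to O2. Each product is a neutral five-membered ring of C3, S6, O2, C1 and C8, with its double bond between C1 and C8. The chlorophenyl ring stays on C3, now a stereocentre.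

The barriers are told in electronic energy, all of them at B3LYP-D3(BJ)/def2-SVP; no lower barrier is named where the two lie within 1.0 kcal/mol; each structure is the one optimised in the gas phase, and the solvent model is laid on it by a single point; either member's barrier starts from the separated molecules. In the gas phase the calculation gives 9.6 kcal/mol for the methyl member and 10.8 kcal/mol for the bromo member; the methyl member's is the lower by 1.2 kcal/mol. In a conductor-like polarizable continuum model of toluene, the methyl member has a barrier of 11.5 kcal/mol and the bromo member one of 12.0 kcal/mol, a gap of 0.5 kcal/mol: too close to call. Set against the gas phase, the conductor-like model of toluene moves the methyl member's barrier by +1.9 kcal/mol and the bromo member's by +1.2 kcal/mol; the bromo member's barrier less the methyl member's makes a gap of +1.2 kcal/mol before the change and of +0.5 kcal/mol after, a move of 0.7 kcal/mol. Taking the counted pairs of the class together, 562 pairs of 457 reactions, the sizes of the moves have these medians: 1.6 kcal/mol for a barrier, 0.2 kcal/mol for a gap; for eight of ten gaps the move is 0.5 kcal/mol or less; the order that is called in the gas phase, in 276 pairs, stands in the conductor-like model of toluene in 243, is turned round in none and is too close to call in 33; the count holds this pair too. With a further pair of the class in view, the estimate of the gap in the conductor-like model of toluene is the gap in the gas phase, to within 0.5 kcal/mol in eight cases of ten; against a gap's 0.2 kcal/mol, a barrier's own median move is 1.6 kcal/mol: twice as much or more; how true the continuum model is lies outside these numbers. For this pair the gap's move is 0.7 kcal/mol: beyond the 0.5 kcal/mol of eight in ten; the order of the two is called in the gas phase and too close to call in the conductor-like model of toluene.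

How often such an estimate holds was counted on some computed cases of the class; for further cases it may hold less often.

Oxidised sulfur needs a larger basis than def2-SVP. B3LYP-D3(BJ)/def2-SVP puts the gas-phase barriers too low: on the same geometries ωB97M-V/def2-TZVP gives 18.3 kcal/mol for the methyl member and 19.3 kcal/mol for the bromo member.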